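Student: This step has a barrier from each of two kinds of calculation; how far apart are they, and what do I allow for on a next step of the same class?

Tutor: Begin with the groups in the drawing: `O=c1o[cH:4][cH:8][cH:6][cH:2]1.C[C:3](C)=[CH:5]C=O>>C[C:3]1(C)[C@H:4]2OC(=O)[C@H:2]([CH:6]=[CH:8]2)[C@@H:5]1C=O`. The step drawn here, read from left to right, is a Diels-Alder reaction of a 2-pyrone with an alkene. In the pyrone, C4 carries the ring oxygen, and C2 stands next to the ring carbonyl carbon; C8 and C6 lie between them. The double bond of the alkene joins C3 and C5. C3 bears two methyl groups, and C5 bears a hydrogen and a formyl group. Two bonds form, C2-C5 and C4-C3. C5-C3 drops to a single bond, as do C2-C6 and C8-C4, and C6-C8 rises to a double bond. New in the product is a six-membered carbon ring made of C2, C6, C8, C4, C3 and C5, spanned from C4 to C2 by a bridge of the oxygen and the carbonyl carbon. C3 is now bonded to C4, and C5 to C2.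

Geometries from B3LYP-D3(BJ)/def2-SVP; on them electronic energies in the gas phase, barriers from the separated molecules. From M06-2X/def2-TZVP to ωB97M-V/def2-TZVP this step's barrier goes from 19.9 kcal/mol to 20.2 kcal/mol: by +0.3 kcal/mol. That move has a median of +0.1 kcal/mol in its class (180 steps computed alike) and runs from -0.3 kcal/mol to +0.4 kcal/mol in eight of ten: this step lies inside that span. A small median move, +0.1 kcal/mol: the allowance is what to mind; for a next step computed alike expect the barrier at ωB97M-V/def2-TZVP within 0.4 kcal/mol of its barrier at M06-2X/def2-TZVP plus the class's median: of the steps counted, eight of ten or more bear that out. Taken as it is, this step's barrier at M06-2X/def2-TZVP misses the one at ωB97M-V/def2-TZVP by 0.3 kcal/mol; once the median is added the distance is 0.2 kcal/mol (the sum: 20.0 kcal/mol): within the allowance. This step does not belong to the 180 steps counted.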